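In the reactant `N#Cc1ccc([C:3]2=[CH:8][C@@H:2]3[CH:6]=[CH:9][C@H:11]2[CH2:4][CH2:10]3)cc1` a 4-cyanophenyl group sits on the alkene carbon C3, and in its counterpart `CC(C)(C)[C:3]1=[CH:8][C@H:2]2[CH:6]=[CH:9][C@@H:11]1[CH2:4][CH2:10]2` a tert-butyl group holds the same position. C3 is double-bonded to C8 and singly bonded to the bridgehead C11, while the two-carbon bridge of C4 and C10 spans C11 and C2. The reaction of the 4-cyanophenyl member is drawn as `N#Cc1ccc([C:3]2=[CH:8][C@@H:2]3[CH:6]=[CH:9][C@H:11]2[CH2:4][CH2:10]3)cc1>>N#Cc1ccc(-[c:3]2[cH:8][cH:2][cH:6][cH:9][cH:11]2)cc1.[CH2:4]=[CH2:10]`. C2-C10 and C11-C4 break, C4-C10 rises to a double bond, and C4 and C10 leave as ethylene. The remaining ring atoms end up in a benzene ring that still carries the group on C3. C3 neither gains nor loses a bond to another atom in this drawing, yet it stands next to C11, one end of a breaking bond.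

The forecaster reasoned that the aryl group would already be conjugated with the C3-C8 double bond in the reactant, and that aromatic character in the ring would add a small stabilisation. The forecaster thought that the tert-butyl group would also lower the barrier slightly as the ring flattened. Both effects should be small and should partly cancel. The forecaster concluded that the two barriers would come out about the same, with a gap too small to count as real.

Barriers are counted from the reactant at its lowest located minimum; unless something else is named they are given in electronic energy, in the gas phase, at ωB97M-V/def2-TZVP//B3LYP-D3(BJ)/def2-SVP. The blind forecast that the two barriers would come out about the same does not hold: the barrier in electronic energy above the reactant at its lowest located minimum at ωB97M-V/def2-TZVP//B3LYP-D3(BJ)/def2-SVP in the gas phase for the tert-butyl member, 36.7 kcal/mol, is higher than that for the 4-cyanophenyl member, 35.6 kcal/mol. As for the size of the gap, the blind forecast of 0.6 kcal/mol for the gap between the two barriers in electronic energy above the reactant at its lowest located minimum at ωB97M-V/def2-TZVP//B3LYP-D3(BJ)/def2-SVP in the gas phase came out 0.5 kcal/mol too small. In the calculation, the barrier in electronic energy above the reactant at its lowest located minimum at ωB97M-V/def2-TZVP//B3LYP-D3(BJ)/def2-SVP in the gas phase of the tert-butyl member lies 1.1 kcal/mol above that of the 4-cyanophenyl member.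

The next place to look is the pair of breaking bonds at each saddle point, beginning with the member that carries the aryl group. Bond orders are Wiberg bond orders in the IAO basis, at B3LYP-D3(BJ)/def2-SVP. C2-C10 at the transition state of the 4-cyanophenyl member, 2.12 Å, is longer than C11-C4, 2.08 Å. At the transition state of the 4-cyanophenyl member, C2-C10 and C11-C4 are about equally far along. The tert-butyl member comes next, with the same two bonds. C2-C10 at the transition state of the tert-butyl member, 2.11 Å, and C11-C4, 2.11 Å, are about the same, and C2-C10 and C11-C4 are about equally far along at the transition state of the tert-butyl member. Set side by side, the two members are about the same in the C2-C10 distance, the C11-C4 distance, the mean share of their change in bond order that the two breaking bonds have made and the synchronicity, all at the transition state. On the position along the path, the transition state is central in both members.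

The end of the step remains, with the substituted benzene and ethylene apart. For these two sides, the reaction energy in electronic energy between the separate, relaxed molecules of the two sides at ωB97M-V/def2-TZVP//B3LYP-D3(BJ)/def2-SVP in the gas phase for the 4-cyanophenyl member, 1.8 kcal/mol, is lower than that for the tert-butyl member, 3.1 kcal/mol. With the method that supplied the geometries, the barrier in electronic energy above the reactant at its lowest located minimum at B3LYP-D3(BJ)/def2-SVP in the gas phase for the 4-cyanophenyl member, 29.3 kcal/mol, and that for the tert-butyl member, 30.3 kcal/mol, are about the same.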